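The forecaster could see the structures, the bonds that change, the level and the medium; it could see no number from the calculation. I start from the same drawing: `Clc1cccc([C:8](=[O:9])/[CH:4]=[CH:2]\[O:3][SiH3:5])c1>>Clc1cccc(/[C:8]([O:9][SiH3:5])=[CH:4]/[CH:2]=[O:3])c1`.

I read it atom by atom. On the left, Si5 sits on O3. On the right, Si5 sits on O9. The chain between the two oxygens runs O3, C2, C4, C8, O9. C8 carries the ring with the chlorine, on both sides. Silicon carries three hydrogens, on both sides. So O9-Si5 forms and O3-Si5 breaks. The drawing asks for more than that. C8-C4 rises to a double bond. C2-O3 rises to a double bond. O9-C8 drops to a single bond. C4-C2 drops to a single bond. The left side is an aryl ketone at C8. The right side has an aldehyde at C2.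

As drawn, from left to right, this step is a 1,5-shift of a silyl group between the two oxygens of a silyl enol ether of a 1,3-dicarbonyl compound.

Now the forecaster's reasoning, step by step. The forecaster pictured silicon bound to both oxygens at once. It reasoned that silicon readily expands its coordination. A transition state with two long, partial silicon-oxygen bonds should therefore be easy to reach. The small silyl group, with only hydrogens on silicon, should add no penalty. The forecaster judged the barrier on those grounds alone.

Next, the position of silicon. The forecaster thought the two ends alike, both oxygens standing on a conjugated carbon chain. Silicon should then sit roughly midway. The forecaster argued that the aryl ketone side should be somewhat better stabilised than the product side; that would nudge the transition state slightly toward product. The forming bond to O9 should then be a little shorter than the breaking bond to O3. Both partial bonds should run longer than a normal single bond. The forecaster concluded that the transition state should be central.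

Now I open the calculation, and I take geometry before any energy. The path has a single stage. The saddle point carries a single imaginary frequency of 266i cm-1.

I begin with the bond that forms. Its end point is an O9-Si5 distance of 1.72 Å at the product end of the path. The saddle point has an O9-Si5 distance of 1.91 Å at the transition state. The forecast of 2.00 Å for O9-Si5 was 0.09 Å too long, which counts as a hit.

Now the bond that breaks. Its starting point is an O3-Si5 distance of 1.72 Å at the reactant end of the path. The saddle point has an O3-Si5 distance of 1.90 Å at the transition state. The forecast of 2.05 Å for O3-Si5 was 0.15 Å too long, which counts as a hit.

I set the two side by side. O9-Si5 at the transition state, 1.91 Å, and O3-Si5, 1.90 Å, are about the same. Of the stretching of the two forming and breaking bonds in the imaginary mode, O9-Si5 makes up 47%.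

Lengths are settled, so I turn to the electrons. The charges are IAO charges and the bond orders are of Wiberg's kind, in the IAO basis, at B3LYP-D3(BJ)/def2-SVP. I compare each atom with itself. The calculation has a charge of -0.51 e on O3 at the reactant end of the path, then a charge of -0.45 e on O3 at the transition state. For the other oxygen it has a charge of -0.45 e on O9 at the reactant end of the path, then a charge of -0.47 e on O9 at the transition state. Silicon shows a charge of 0.87 e on Si5 at the reactant end of the path, then a charge of 0.85 e on Si5 at the transition state.

Next I walk along the chain at the saddle point. I see C8-C4 with a bond order of 1.31 and C4-C2 with a bond order of 1.40. The two carbon-oxygen bonds show C2-O3 with a bond order of 1.42 and O9-C8 with a bond order of 1.38. Around silicon I find O9-Si5 with a bond order of 0.47 and O3-Si5 with a bond order of 0.48.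

How far has each silicon bond come? O9-Si5 has covered 61% of the way to its product bond order. O3-Si5 has covered 40% of the way to its product bond order. The two forming and breaking bonds have made 50% of their change in bond order on average. The blind forecast that the transition state would be central holds: the transition state is central.

Only now do I need energies. Energies are given in electronic energy at ωB97M-V/def2-TZVP//B3LYP-D3(BJ)/def2-SVP in the gas phase, unless something else is named, and a barrier is counted from the reactant at its lowest located minimum. Between the two sides I get a reaction energy of 1.2 kcal/mol in electronic energy between the separate, relaxed molecules of the two sides at ωB97M-V/def2-TZVP//B3LYP-D3(BJ)/def2-SVP in the gas phase.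

Then the surroundings. Going from the gas phase to the SMD (solvation model based on density) continuum model of toluene at B3LYP-D3(BJ)/def2-SVP, in electronic energy, moves the barrier, counted from the reactant at its lowest located minimum, by 0.6 kcal/mol, which counts as about the same. Going from the gas phase to the SMD (solvation model based on density) continuum model of acetonitrile at B3LYP-D3(BJ)/def2-SVP, in electronic energy, lowers the barrier, counted from the reactant at its lowest located minimum, by 1.5 kcal/mol.

Last comes the height of the climb itself. The barrier in electronic energy above the reactant at its lowest located minimum in the gas phase, always with the saddle point and the minima on both sides as optimised at B3LYP-D3(BJ)/def2-SVP, comes to 5.6 kcal/mol at B3LYP-D3(BJ)/def2-SVP, 4.8 kcal/mol at B3LYP-D3(BJ)/6-31G(d), 5.5 kcal/mol at M06-2X/6-31G(d), 4.3 kcal/mol at PBE0-D3(BJ)/def2-SVP and 5.8 kcal/mol at ωB97M-V/def2-TZVP. The blind forecast of 14.0 kcal/mol for the barrier in electronic energy above the reactant at its lowest located minimum at ωB97M-V/def2-TZVP//B3LYP-D3(BJ)/def2-SVP in the gas phase was 8.2 kcal/mol too high.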